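How high is the barrier when one aromatic ring must swing past its neighbour? Read the drawing before you reach for any number, and here you have two drawings to read. Take case A, `CC1(C)[C@@H]2C[C@H]1c1nc(N)[c:8](C#N)[c:2](-[c:3]3[c:1](Cl)ccc[cH:5]3)[c:6]1[CH2:7]2`, and then case B, `COc1ccc(C2=[N:15][n:12]3c(n[n:9][c:13]3-[c:16]3[cH:10]ccc[c:14]3Cl)SC2)cc1O[C@@H]1CCOC1`. Each shows the passage of two linked aromatic rings through a common plane. Where do the numbers come from? OrbMol v2 (a neural network potential) produced the geometries and energies.

Now turn to the moving part. In both drawings one end of the axis is a benzene ring, C3 in case A and C16 in case B, and that ring carries one chlorine and no other group. The other end is where the drawings part: C2 is a carbon of a pyridine ring, while C13 is a carbon of a triazole ring. In case A the pyridine is fused to a bridged carbon framework with a pair of methyl groups on its bridge, and an amino group sits on the ring carbon bonded to C8. In case B the triazole is fused to a ring that holds a sulfur atom and N15, which is bonded to N12, and a phenyl ring with a methoxy group and a cyclic ether hangs from that ring, well away from the axis.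

Start with case A. Which neighbours have to get past each other? Next to the axis of case A, C8 bears a cyano group, C6 belongs to a fused ring, C5 bears a hydrogen and C1 bears a chlorine. Who meets whom as the benzene ring turns through the plane of its partner? In the flat form of case A C6 lines up with C5, and C8 with C1. How far does it turn? The angle between the two ring planes of case A moves from about 85° through 10° in the transition state to about 80°. How tight does it get? On the edge where C6 of case A faces C5, the closest contact at the transition state is H7···H5 at 1.65 Å, with H7 on the ring carbon bonded to C6 and H5 on C5.

Now for the energy. Gas-phase electronic energy is meant, counted from the first minimum. The calculation returns a 39.1 kcal/mol barrier for case A. Each barrier comes from one starting conformer only. And where does the turn finish? The end of case A lies at 0.4 kcal/mol against the start, which counts as level.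

Read case B the same way. Which neighbours stand at this axis? Around C13-C16 of case B, C14 bears a chlorine, C10 bears a hydrogen, N12 belongs to a fused ring and N9 is bare. Who meets whom? At the transition state N12 of case B faces C10 and N9 faces C14. How far does it turn? The twist of one ring against the other of case B is about 55° in the form it leaves, 5° in the transition state and about 60° in the form it reaches. How tight does it get? Where N12 of case B passes C10, N15···H10 closes to 2.13 Å at the transition state, with H10 on C10. Along this path you find a saddle point 7.1 kcal/mol above the start for case B. And where does this turn finish? Counted from the start, the final form of case B is 2.6 kcal/mol higher.

How far did the search go? Each molecule has a single located transition state here, and others may exist. What stands behind the energies? The potential aims to copy ωB97M-V in def2-TZVPD. Now set the two cases side by side. From case B to case A the barrier goes up by 32.0 kcal/mol. Look at the drawings again: a pyridine on one, a triazole on the other, each with its own fused rings. These are different molecules, so a gap in barrier need not come from the axis alone.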